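`COC[C:8](=[C:4]=[O:6])[C:2](C)=[O:3].[CH2:7]=[O:9]`

Start with the drawing. The ketene carbon C4 carries O6 and is double-bonded to C8. C8 also bears a methoxymethyl group and an acetyl group, whose carbon C2 holds a methyl group and the carbonyl oxygen O3. The other molecule is formaldehyde, with C7 and O9 and nothing else but two hydrogens. The step as drawn is `COC[C:8](=[C:4]=[O:6])[C:2](C)=[O:3].[CH2:7]=[O:9]>>COC[C:8]1=[C:2](C)[O:3][CH2:7][O:9][C:4]1=[O:6]`.

The step drawn here, read from left to right, is a [4+2] cycloaddition of an alpha-oxoketene with a carbonyl compound to a 1,3-dioxin-4-one.

Two bonds form, O3-C7 and C4-O9. C2-C8 rises to a double bond. C8-C4 drops to a single bond, O3-C2 drops to a single bond, and C7-O9 drops to a single bond. The drawn product holds a six-membered ring.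

How hard should this be? The forecaster thought the ketene a reactive, high-energy species, and it reasoned that formaldehyde had a weak carbonyl pi bond. Both should make for a low barrier above the separated molecules. The forecaster argued that two pi bonds would be traded for two new carbon-oxygen bonds. It expected the gain from the ring ester and the enol ether to outweigh the lost ketene conjugation. The step should then be clearly downhill.

In what follows, energies are given in electronic energy at ωB97M-V/def2-TZVP//B3LYP-D3(BJ)/def2-SVP in the gas phase, unless something else is named, and a barrier is counted from the separated molecules. The saddle point stands at a barrier of 4.3 kcal/mol in electronic energy above the separated molecules at ωB97M-V/def2-TZVP//B3LYP-D3(BJ)/def2-SVP in the gas phase. The blind forecast of 11.0 kcal/mol for the barrier in electronic energy above the separated molecules at ωB97M-V/def2-TZVP//B3LYP-D3(BJ)/def2-SVP in the gas phase lies 6.7 kcal/mol over the calculated value.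

That bare figure is only the first rung. The next one brings a barrier of 6.8 kcal/mol in electronic energy with zero-point energy above the separated molecules at ωB97M-V/def2-TZVP//B3LYP-D3(BJ)/def2-SVP in the gas phase. Enthalpy comes after it, with a barrier of 5.6 kcal/mol in enthalpy above the separated molecules at ωB97M-V/def2-TZVP//B3LYP-D3(BJ)/def2-SVP in the gas phase. The free energy of activation is the free-energy difference between the saddle point and the starting molecules, the quantity a rate constant depends on. Here that comes to a barrier of 19.0 kcal/mol in free energy (harmonic, 1 atm) above the separated molecules at ωB97M-V/def2-TZVP//B3LYP-D3(BJ)/def2-SVP in the gas phase. Grimme's handling of the low modes gives a barrier of 18.8 kcal/mol in free energy (low modes after Grimme, 1 atm) above the separated molecules at ωB97M-V/def2-TZVP//B3LYP-D3(BJ)/def2-SVP in the gas phase. A change of standard state brings a barrier of 17.1 kcal/mol in free energy (harmonic, 1 M) above the separated molecules at ωB97M-V/def2-TZVP//B3LYP-D3(BJ)/def2-SVP in the gas phase, and both changes at once bring a barrier of 16.9 kcal/mol in free energy (low modes after Grimme, 1 M) above the separated molecules at ωB97M-V/def2-TZVP//B3LYP-D3(BJ)/def2-SVP in the gas phase.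

All of these count from the separated molecules. The other starting point is the complex that the two molecules form, the minimum at the reactant end of the path. Counted from there, the saddle point stands at a barrier of 9.1 kcal/mol in electronic energy above the complex of the two partners at ωB97M-V/def2-TZVP//B3LYP-D3(BJ)/def2-SVP in the gas phase. The same complex gives a barrier of 12.9 kcal/mol in free energy (harmonic, 1 atm) above the complex of the two partners at ωB97M-V/def2-TZVP//B3LYP-D3(BJ)/def2-SVP in the gas phase. Counted from the complex of the two partners the barrier in electronic energy at B3LYP-D3(BJ)/def2-SVP in the gas phase is 6.0 kcal/mol higher than counted from the separated molecules. Keep basis-set superposition in mind: with a double-zeta basis, partners that sit close use each other's basis functions, so the complex and the saddle point both come out a few kcal/mol too low relative to the separated molecules.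

Now to where the step leads. The step delivers a reaction energy of -36.2 kcal/mol in electronic energy between the separate, relaxed molecules of the two sides at ωB97M-V/def2-TZVP//B3LYP-D3(BJ)/def2-SVP in the gas phase. On the energy of the whole step, the blind forecast of -30.0 kcal/mol for the reaction energy in electronic energy between the separate, relaxed molecules of the two sides at ωB97M-V/def2-TZVP//B3LYP-D3(BJ)/def2-SVP in the gas phase lies 6.2 kcal/mol over the calculated value. The path shows a reaction energy of -30.4 kcal/mol in electronic energy between the minima at the two ends of the path at ωB97M-V/def2-TZVP//B3LYP-D3(BJ)/def2-SVP in the gas phase. The same path shows a reaction energy of -30.6 kcal/mol in electronic energy between the minima at the two ends of the path at B3LYP-D3(BJ)/def2-SVP in the gas phase.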